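Start with the drawing: the ylide `[CH2-]/[N+](C)=C\C(C)=O` meets the alkyne `C#CCC(F)(F)F`, and the whole change reads `C/[N+:9]([CH2-:7])=[CH:2]/[C:6](C)=O.FC(F)(F)C[C:5]#[CH:1]>>C[N:9]1[CH2:7][CH:1]=[C:5](CC(F)(F)F)[C@@H:2]1[C:6](C)=O`. On the ylide, C2 carries an acetyl group and is bonded to N9. N9 also bears a methyl group and C7, a bare methylene end. On the alkyne, C1 is the terminal carbon and C5 carries a methylene group. Two bonds form, C2-C5 and C7-C1. The drawn product `CC(=O)[C@H]1C(CC(F)(F)F)=CCN1C` has a five-membered ring with one nitrogen in it.

The one change sits on that methylene group. In the trifluoromethyl member it bears a trifluoromethyl group, and in the ethoxy member, with the alkyne `[CH:1]#[C:5]COCC`, it bears an ethoxy group. The varied group therefore stands one carbon beyond C5 and on no reacting atom.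

The forecaster reasoned that the trifluoromethyl group would pull electron density through the methylene and make C1 and C5 more electrophilic. The forecaster expected the ylide to react chiefly by donating from its filled orbital into the alkyne, so a more electron-poor alkyne should meet a lower barrier. The ethoxy group was thought to offer no comparable activation. The forecaster concluded that the trifluoromethyl member would have the lower barrier, and that a definite gap would separate the two.

What follows is electronic energy at ωB97M-V/def2-TZVP on geometries from B3LYP-D3(BJ)/def2-SVP in the gas phase, with each barrier counted from the separated molecules, wherever nothing else is named. The blind forecast that the trifluoromethyl member would have the lower barrier does not hold: the barrier in electronic energy above the separated molecules at ωB97M-V/def2-TZVP//B3LYP-D3(BJ)/def2-SVP in the gas phase for the trifluoromethyl member, 5.1 kcal/mol, is higher than that for the ethoxy member, 3.4 kcal/mol. On the size of the difference, the blind forecast of 1.5 kcal/mol for the gap by which the trifluoromethyl member would lie below the other, both barriers taken in electronic energy above the separated molecules at ωB97M-V/def2-TZVP//B3LYP-D3(BJ)/def2-SVP in the gas phase, came out 3.2 kcal/mol too large. Set side by side, the barrier in electronic energy above the separated molecules at ωB97M-V/def2-TZVP//B3LYP-D3(BJ)/def2-SVP in the gas phase of the ethoxy member lies 1.7 kcal/mol below that of the trifluoromethyl member.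

Now the transition states. C5 stands next to the carbon that carries the varied group. The bond to look at here is C2-C5: C2-C5 at the transition state of the ethoxy member, 2.56 Å, is shorter than that bond at the transition state of the trifluoromethyl member, 2.60 Å. The other new bond and the progress of both come next. Bond orders are Wiberg bond orders in the IAO basis, at B3LYP-D3(BJ)/def2-SVP. On these points, the two members are about the same in the C7-C1 distance, the share of its change in bond order that C2-C5 has made and the share of its change in bond order that C7-C1 has made, all at the transition state.

Each member also has its own pair of distances. C2-C5 at the transition state of the trifluoromethyl member, 2.60 Å, is longer than C7-C1, 2.29 Å. In the other member, C7-C1 at the transition state of the ethoxy member, 2.31 Å, is shorter than C2-C5, 2.56 Å. As for the place on the path, the transition state is early in both members.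

Where the step ends, the reaction energy in electronic energy between the separate, relaxed molecules of the two sides at ωB97M-V/def2-TZVP//B3LYP-D3(BJ)/def2-SVP in the gas phase for the trifluoromethyl member, -73.6 kcal/mol, and that for the ethoxy member, -73.9 kcal/mol, are about the same. A second pair of barriers stands beside these: the barrier in electronic energy above the separated molecules at B3LYP-D3(BJ)/def2-SVP in the gas phase for the trifluoromethyl member, 0.3 kcal/mol, is higher than that for the ethoxy member, -1.0 kcal/mol.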